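Question: which bonds change in the reaction `C[c:6]1c(=O)o[cH:7][cH:2][cH:1]1.CS[C:8]#[CH:5]>>CS[C:8]1=[CH:5][C@@H:7]2OC(=O)[C@@:6]1(C)[CH:1]=[CH:2]2`, and what does the correction to its barrier come to?

The methyl group of `C[c:6]1[cH:1][cH:2][cH:7]oc1=O` sits on C6, which is also bonded to the carbonyl carbon of the ring and to C1. From C6 a chain of ring carbons runs through C1 and C2 to C7, and each of these three carbons carries one hydrogen. C7 is bonded to the ring oxygen, and that oxygen is bonded to the carbonyl carbon, so the ring has six members. In `[CH:5]#[C:8]SC` a methylthio group sits on C8, and C5, the other alkyne carbon, carries one hydrogen. As drawn, from left to right, this step is a Diels-Alder reaction of a 2-pyrone with an alkyne.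

C6 and C7 are the two ring atoms that take up new bonds: C6-C8 forms and C7-C5 forms. The carbon with the methylthio group thus joins the carbon with the methyl group, and the alkyne carbon with the hydrogen joins the carbon next to the ring oxygen. Inside the former ring, C6-C1 drops to a single bond, C2-C7 drops to a single bond, and C1-C2 rises to a double bond. C8-C5 is a triple bond in the alkyne and a double bond in the product. The carbonyl carbon and the ring oxygen keep their bonds to each other, and as drawn nothing breaks outright.

The product `CS[C:8]1=[CH:5][C@H:7]2[CH:2]=[CH:1][C@:6]1(C)C(=O)O2` holds a new six-membered carbon ring of C6, C8, C5, C7, C2 and C1, spanned from C6 to C7 by the ester bridge. C6 now bears the methyl group, the carbonyl carbon, C1 and C8, while C7 bears one hydrogen, the ester oxygen, C2 and C5.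

Counted from the separated molecules; in this class two molecules meet at the saddle point; all at B3LYP-D3(BJ)/def2-SVP in the gas phase, the geometries and harmonic frequencies too. Zero-point energy is what a molecule's vibrations keep at absolute zero; a barrier takes in its change from starting point to saddle point. This reaction's barrier: 15.2 kcal/mol in electronic energy, 16.1 kcal/mol with zero-point energy; the correction is +0.9 kcal/mol. 157 reactions of the class are counted: their median correction is +0.7 kcal/mol, and four of five run from +0.5 kcal/mol to +1.0 kcal/mol. What to try on a further reaction of the class: add 0.7 kcal/mol, allow a margin of 0.3 kcal/mol; at least four cases in five stayed inside that. For this reaction the sum is 15.9 kcal/mol, the computed barrier 16.1 kcal/mol: a gap of 0.2 kcal/mol, inside the margin.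

How often such an estimate holds was counted on some computed cases of the class; for further cases it may hold less often.

On the same geometries the more reliable ωB97M-V/def2-TZVP gives this step an electronic barrier of 23.1 kcal/mol.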